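Student: How high is the barrier for `C/[CH:10]=[CH:3]/c1cccc(Cl)c1.C[C:9](=[O:8])[O:2][OH:5]>>C[C@H:10]1[C@H:3](c2cccc(Cl)c2)[O:5]1.C[C:9]([OH:8])=[O:2]`, and how far along is the transition state when it is reached?

Tutor: The forecaster thought first of O5, and it pictured that atom going over to both C3 and C10 in one move. The forecaster reasoned that O5-O2 would stretch during that move. It expected H5 to travel across to O8 in the same move.

Before we follow that thought any further, let us read the drawing slowly.

As drawn, from left to right, this step is an epoxidation of an alkene by a peracid (the Prilezhaev reaction).

Partner A is `C/[CH:10]=[CH:3]/c1cccc(Cl)c1`, which bears C3 and C10, and partner B is `C[C:9](=[O:8])[O:2][OH:5]`, which bears O2, O5, H5, O8 and C9.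

In partner A, C3 and C10 share the double bond. C10 carries a methyl group, and C3 carries a chlorophenyl ring with the chlorine in the meta position. In partner B, C9 carries a methyl group, a double bond to O8 and a single bond to O2. O2 is joined to O5, and O5 carries H5. Reading across the arrow, C10-O5, C3-O5 and H5-O8 form, while O5-H5 and O5-O2 break. C10-C3 drops to a single bond, C9-O8 drops to a single bond, and O2-C9 rises to a double bond.

Now we can return to the forecaster, starting with the height of the barrier. The forecaster reasoned that the methyl group and the aryl ring would both make the double bond a better nucleophile. It reasoned that the chlorine would slightly weaken the donation from the ring. It concluded that the barrier would be that of an activated alkene that is not electron-rich.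

Next comes the shape of the saddle point. The forecaster assumed that the alkene would act as the nucleophile. It reasoned that partial positive charge would gather on the carbon best able to carry it. It judged that carbon to be the benzylic C3. The forecaster inferred that O5 would therefore lean toward C10. It expected C10-O5 to be the shorter of the two forming bonds. The forecaster concluded that the transition state would be early, since both forming bonds would still be distant from their final values. It expected the oxygen-oxygen bond to be stretched only partway and the hydrogen transfer to be incomplete.

With those expectations laid out, we can open the calculation, taking one question at a time.

For the energies, unless the sentence names something else, read every energy as enthalpy at ωB97M-V/def2-TZVP on geometries from B3LYP-D3(BJ)/def2-SVP in the gas phase and every barrier as measured from the separated molecules.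

Begin with the profile. The path runs in one stage.

How high is the climb? With the saddle point and the minima on both sides kept as optimised at B3LYP-D3(BJ)/def2-SVP, the barrier in enthalpy above the separated molecules in the gas phase comes to 10.9 kcal/mol at B3LYP-D3(BJ)/def2-SVP, 9.4 kcal/mol at B3LYP-D3(BJ)/6-31G(d), 26.7 kcal/mol at M06-2X/def2-TZVP, 21.6 kcal/mol at ωB97X-D/def2-SVP and 23.1 kcal/mol at ωB97M-V/def2-TZVP. The blind forecast of 16.0 kcal/mol for the barrier in enthalpy above the separated molecules at ωB97M-V/def2-TZVP//B3LYP-D3(BJ)/def2-SVP in the gas phase was 7.1 kcal/mol too low.

For the step as a whole, the calculation lands at a reaction energy of -50.0 kcal/mol at ωB97M-V/def2-TZVP//B3LYP-D3(BJ)/def2-SVP in the gas phase, in enthalpy, between the separate, relaxed molecules of the two sides.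

Now take the geometry of the saddle point, one contact at a time. The optimised structure has a C10-O5 distance of 1.94 Å at the transition state. The forecast of 2.02 Å for C10-O5 was 0.08 Å too long, which counts as a hit.

Turning to the benzylic carbon, we meet a C3-O5 distance of 2.27 Å. The forecast of 2.21 Å for C3-O5 was 0.06 Å too short, which counts as a hit.

For scale, the product carries a C10-O5 distance of 1.44 Å at the product end of the path and a C3-O5 distance of 1.43 Å.

For the bond between the two oxygens that breaks, the reactant carries an O5-O2 distance of 1.43 Å at the reactant end of the path, and the saddle point carries an O5-O2 distance of 1.83 Å at the transition state.

Look at the hydrogen as well: the reactant has an O5-H5 distance of 0.99 Å at the reactant end of the path, and the saddle point has an O5-H5 distance of 1.01 Å at the transition state. Its new partner stands at an H5-O8 distance of 1.64 Å, and the product carries an H5-O8 distance of 0.99 Å at the product end of the path.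

Lengths are one gauge, and bond orders are another.

The charges are IAO charges and the bond orders are of Wiberg's kind, in the IAO basis, at B3LYP-D3(BJ)/def2-SVP.

On the movement of charge between the partners, partner A has given up 0.32 e of charge at the transition state, and partner B has taken up 0.32 e of charge at the transition state.

The two contacts to carbon show a bond order of 0.36 for C10-O5 at the transition state and a bond order of 0.21 for C3-O5. The two bonds that break show a bond order of 0.71 for O5-H5 and a bond order of 0.52 for O5-O2.

Now put those orders on a common scale, from reactant to product. C10-O5 has made 39% of its change in bond order, and C3-O5 has made 22% of its change in bond order. Along the path C10-O5 changes before C3-O5.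

On the oxygen side, O5-O2 has made 47% of its change in bond order at the transition state.

For the hydrogen, H5-O8 has made 14% of its change in bond order, and O5-H5 has made 9% of its change in bond order. Along the path H5-O8 and O5-H5 change together.

The saddle point as a whole has a synchronicity of 0.68 at the transition state. The several forming and breaking bonds have made 26% of their change in bond order on average at the transition state. The blind forecast that the transition state would be early holds: the transition state is early.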